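`C[N:8]1[C:6](=[O:9])[C:1](=O)[C:4](Oc2ccccc2)=[C:3]1C(F)(F)F>>C/[N:8]=[C:3](\C(F)(F)F)[C:4](Oc1ccccc1)=[C:1]=O.[C-:6]#[O+:9]`

`CC(=O)N(C)[C:4]1=[C:3](C(F)(F)F)[N:8](C)[C:6](=[O:9])[C:1]1=O>>CC(=O)N(C)[C:4](/[C:3](C(F)(F)F)=[N:8]/C)=[C:1]=O.[C-:6]#[O+:9]`

The two reactions shown share their class: either one, taken from left to right as drawn, is a loss of carbon monoxide from a pyrrole-2,3-dione to an imidoylketene.

The single change between the two structures is the group on C4: a phenoxy group in the phenoxy member, an acetyl(methyl)amino group in the acetyl(methyl)amino member. The left-hand side of each reaction is one molecule, a five-membered ring of the atoms N8, C6, C1, C4 and C3, with carbonyl groups at C6 and C1, a double bond between C4 and C3, a methyl group on N8 and a trifluoromethyl group on C3. The right-hand side of each reaction is two molecules: an open chain with N8, C3, C4 and C1 in a row and an oxygen at the C1 end, and carbon monoxide, made up of C6 and O9. In both members the bonds N8-C6 and C6-C1 are gone, and the ring with them. No bond joins two atoms that are unbonded on the left-hand side. N8-C3 rises to a double bond, C1-C4 rises to a double bond, and C4-C3 drops to a single bond. C6-O9 is drawn double on the left-hand side and triple in carbon monoxide. The changed group is attached through its oxygen in the phenoxy member and through its nitrogen in the acetyl(methyl)amino member. On both sides it stands on C4, an atom with two bonds that change, and C4 is next to C1, whose bond to C6 is gone.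

Which member has the lower, that is the more negative, reaction energy is said only for differences above 1.0 kcal/mol; structures are not part of the comparison: reactants and products are those of B3LYP-D3(BJ)/def2-SVP, and so are the harmonic frequencies; one definition serves both members: right-hand side less left-hand side, taken between the separate, relaxed molecules of the two sides; the four reaction energies are computed at B3LYP-D3(BJ)/def2-SVP for the gas phase; each free energy is that of ideal gases at 1 atm and 298.15 K; one molecule ends as two in both reactions: translation and rotation are gained at the cost of vibration, a gain of entropy that the free energy counts and the electronic energy does not. Taken in electronic energy, the reaction energy is 44.3 kcal/mol in the phenoxy member's case and 39.7 kcal/mol in the acetyl(methyl)amino member's; the acetyl(methyl)amino member's reaction energy is the lower of the two, by 4.6 kcal/mol. The phenoxy member has a reaction energy of 28.5 kcal/mol in free energy, the acetyl(methyl)amino member one of 22.6 kcal/mol, so that the acetyl(methyl)amino member lies 5.9 kcal/mol lower. The difference, the acetyl(methyl)amino member's reaction energy less the phenoxy member's, is itself a reaction energy: that of a formal exchange, the acetyl(methyl)amino member's reaction run forwards and the phenoxy member's run backwards. The shifts from electronic energy to free energy are -15.8 kcal/mol (the phenoxy member) and -17.1 kcal/mol (the acetyl(methyl)amino member): the difference goes from -4.6 kcal/mol to -5.9 kcal/mol, a change of 1.3 kcal/mol. From 139 reactions of this class 202 pairs were formed and counted: one reaction energy shifts by 16.5 kcal/mol and a pair's difference by 0.4 kcal/mol (median sizes); in eight pairs out of ten the difference changes by 0.8 kcal/mol at most; of 150 pairs with a lower member in electronic energy, that member is still the lower in free energy in 144, the other one in none, and the call is too close in 6; this pair was itself counted. If the pair is a new one of this class, the difference in electronic energy serves as the estimate in free energy, to within 0.8 kcal/mol eight times out of ten; the ranking is kept in 144 of 150 ranked pairs; single reaction energies are shifted at least twice as much, 16.5 kcal/mol against 0.4 kcal/mol in the median; agreement between the two settings is counted; the accuracy of the harmonic treatment is a separate matter. For this pair the rule is off by 1.3 kcal/mol, a miss outside the 0.8 kcal/mol that covers eight pairs in ten; and the acetyl(methyl)amino member keeps the lower reaction energy from electronic energy to free energy.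

How often such an estimate holds was counted on some computed cases of the class; for further cases it may hold less often.

The electronic reaction energies are better taken from ωB97M-V/def2-TZVP, which on the same geometries gives +34.3 kcal/mol for the phenoxy member and +30.1 kcal/mol for the acetyl(methyl)amino member.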